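Two groups stand on the five-membered carbon ring of this case, a trimethylsilyl group and a nitro group, and the step is drawn as `C[Si:5](C)(C)[C@H:4]1[CH:6]=[CH:2][C:7]([N+](=O)[O-])=[CH:8]1>>C[Si:5](C)(C)[C@@H:6]1[CH:4]=[CH:8][C:7]([N+](=O)[O-])=[CH:2]1`. On the left the silicon, Si5, stands on C4, the one saturated ring carbon, which also bears a hydrogen. C4 has C6 and C8 as its ring neighbours. One ring double bond joins C6 and C2, the other joins C7 and C8, and the nitro group stands on C7. On the right the nitro group has stayed on C7, while the silicon stands on C6, the neighbour of its old carbon. Reading the two sides against each other, Si5-C4 breaks and Si5-C6 forms as a new bond. C4-C8 rises to a double bond, and so does C2-C7. C6-C2 drops to a single bond, and so does C7-C8.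

As drawn, from left to right, this step is a [1,5]-sigmatropic shift of a silyl group around a cyclopentadiene ring.

The saddle point and the minima on both sides were optimised at B3LYP-D3(BJ)/def2-SVP, and every other level in this discussion is a single point on those geometries. How high does the saddle point stand above the reactant? How far does that figure differ from level to level? And what energy separates the two sides of the step?

For all that follows, energies are given in electronic energy at B3LYP-D3(BJ)/def2-SVP in the gas phase, unless something else is named, and a barrier is counted from the reactant at its lowest located minimum.

The comparison opens with a change of basis set alone, the functional staying as it is. In electronic energy in the gas phase, the change from B3LYP-D3(BJ)/def2-SVP to B3LYP-D3(BJ)/def2-TZVP//B3LYP-D3(BJ)/def2-SVP moves the barrier, counted from the reactant at its lowest located minimum, by 0.3 kcal/mol, which counts as about the same. The next level differs in both parts of its name, functional and basis set. In electronic energy in the gas phase, the change from B3LYP-D3(BJ)/def2-SVP to M06-2X/6-31G(d)//B3LYP-D3(BJ)/def2-SVP lowers the barrier, counted from the reactant at its lowest located minimum, by 2.5 kcal/mol. Another functional, with the basis set of the opening comparison, comes third. In electronic energy in the gas phase, the change from B3LYP-D3(BJ)/def2-SVP to PBE0-D3(BJ)/def2-TZVP//B3LYP-D3(BJ)/def2-SVP lowers the barrier, counted from the reactant at its lowest located minimum, by 2.1 kcal/mol. The series closes with one further functional on that basis set. In electronic energy in the gas phase, the change from B3LYP-D3(BJ)/def2-SVP to ωB97M-V/def2-TZVP//B3LYP-D3(BJ)/def2-SVP lowers the barrier, counted from the reactant at its lowest located minimum, by 1.5 kcal/mol.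

With the shifts stated, the barriers themselves can stand in the same order of levels. With the saddle point and the minima on both sides kept as optimised at B3LYP-D3(BJ)/def2-SVP, the barrier in electronic energy above the reactant at its lowest located minimum in the gas phase comes to 13.7 kcal/mol at B3LYP-D3(BJ)/def2-SVP, 14.0 kcal/mol at B3LYP-D3(BJ)/def2-TZVP, 11.2 kcal/mol at M06-2X/6-31G(d), 11.6 kcal/mol at PBE0-D3(BJ)/def2-TZVP and 12.2 kcal/mol at ωB97M-V/def2-TZVP.

There remain the two sides of the step. In both drawn structures one ring carbon lies between the carbon bearing silicon and the carbon bearing the nitro group: C8 on the left, C2 on the right. What energy does the calculation place between them? The opening entry is a reaction energy in electronic energy between the separate, relaxed molecules of the two sides at B3LYP-D3(BJ)/def2-SVP in the gas phase that comes to 0.0 kcal/mol. Next stands a reaction energy in electronic energy between the separate, relaxed molecules of the two sides at B3LYP-D3(BJ)/def2-TZVP//B3LYP-D3(BJ)/def2-SVP in the gas phase that comes to 0.0 kcal/mol. The series continues with a reaction energy in electronic energy between the separate, relaxed molecules of the two sides at M06-2X/6-31G(d)//B3LYP-D3(BJ)/def2-SVP in the gas phase that comes to 0.0 kcal/mol. Then comes a reaction energy in electronic energy between the separate, relaxed molecules of the two sides at PBE0-D3(BJ)/def2-TZVP//B3LYP-D3(BJ)/def2-SVP in the gas phase that comes to 0.0 kcal/mol. The closing entry is a reaction energy in electronic energy between the separate, relaxed molecules of the two sides at ωB97M-V/def2-TZVP//B3LYP-D3(BJ)/def2-SVP in the gas phase that comes to 0.0 kcal/mol.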